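A: In `c1ccc([C:6]([CH:7]=[CH2:1])=[N+:9]=[N-:8])cc1>>c1ccc([C:6]2=[CH:7][CH2:1][N:8]=[N:9]2)cc1` the one new bond is C1-N8, and it closes a ring. C7-C6 rises to a double bond, and C1-C7 and C6-N9 drop to single bonds. The phenyl group stays on C6 throughout.

B: So the terminal nitrogen N8 bonds to the methylene end C1. The drawn product carries a five-membered ring.

A: The step drawn here, read from left to right, is a 1,5-electrocyclisation of a vinyldiazo compound to a 3H-pyrazole.

B: How high is the climb to the saddle point? And when somebody quotes "the barrier" of this one saddle point, which number is meant? How far apart do the candidates lie?

A: Start with the convention. Unless something else is named, an energy here is an electronic energy at ωB97M-V/def2-TZVP on geometries from B3LYP-D3(BJ)/def2-SVP in the gas phase, and a barrier is counted from the reactant at its lowest located minimum. On that footing the calculation gives a barrier in electronic energy above the reactant at its lowest located minimum at ωB97M-V/def2-TZVP//B3LYP-D3(BJ)/def2-SVP in the gas phase that comes to 24.6 kcal/mol.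

B: That is the bare electronic energy. What does zero-point energy do to it?

A: With it in place, the step shows a barrier in electronic energy with zero-point energy above the reactant at its lowest located minimum at ωB97M-V/def2-TZVP//B3LYP-D3(BJ)/def2-SVP in the gas phase that comes to 23.8 kcal/mol.

B: And enthalpy?

A: Enthalpy brings a barrier in enthalpy above the reactant at its lowest located minimum at ωB97M-V/def2-TZVP//B3LYP-D3(BJ)/def2-SVP in the gas phase that comes to 23.1 kcal/mol.

B: What exactly is the free energy of activation?

A: The free energy of activation is the difference in Gibbs free energy between the saddle point and the reactant, with the thermal terms of each included at a stated temperature and standard state. The step has a barrier in free energy (harmonic, 1 atm) above the reactant at its lowest located minimum at ωB97M-V/def2-TZVP//B3LYP-D3(BJ)/def2-SVP in the gas phase that comes to 24.7 kcal/mol.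

B: And the low modes?

A: Their treatment gives a barrier in free energy (low modes after Grimme, 1 atm) above the reactant at its lowest located minimum at ωB97M-V/def2-TZVP//B3LYP-D3(BJ)/def2-SVP in the gas phase that comes to 24.6 kcal/mol.

B: The standard state?

A: The other standard state brings a barrier in free energy (harmonic, 1 M) above the reactant at its lowest located minimum at ωB97M-V/def2-TZVP//B3LYP-D3(BJ)/def2-SVP in the gas phase that comes to 24.7 kcal/mol. Its counterpart for the low modes is a barrier in free energy (low modes after Grimme, 1 M) above the reactant at its lowest located minimum at ωB97M-V/def2-TZVP//B3LYP-D3(BJ)/def2-SVP in the gas phase that comes to 24.6 kcal/mol.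

B: Keep the geometries and change the functional and basis set, then. What does each give?

A: The barrier in electronic energy above the reactant at its lowest located minimum in the gas phase, always with the saddle point and the minima on both sides as optimised at B3LYP-D3(BJ)/def2-SVP, comes to 23.7 kcal/mol at B3LYP-D3(BJ)/def2-SVP, 21.8 kcal/mol at B3LYP-D3(BJ)/6-31G(d), 23.4 kcal/mol at PBE0-D3(BJ)/def2-TZVP, 26.1 kcal/mol at ωB97X-D/def2-TZVP and 24.6 kcal/mol at ωB97M-V/def2-TZVP.

B: Counted against the geometry's own level?

A: Going from B3LYP-D3(BJ)/def2-SVP to B3LYP-D3(BJ)/6-31G(d)//B3LYP-D3(BJ)/def2-SVP, in electronic energy in the gas phase, lowers the barrier, counted from the reactant at its lowest located minimum, by 2.0 kcal/mol. Next, going from B3LYP-D3(BJ)/def2-SVP to PBE0-D3(BJ)/def2-TZVP//B3LYP-D3(BJ)/def2-SVP, in electronic energy in the gas phase, moves the barrier, counted from the reactant at its lowest located minimum, by 0.4 kcal/mol, which counts as about the same. Last in the set, going from B3LYP-D3(BJ)/def2-SVP to ωB97X-D/def2-TZVP//B3LYP-D3(BJ)/def2-SVP, in electronic energy in the gas phase, raises the barrier, counted from the reactant at its lowest located minimum, by 2.3 kcal/mol.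

B: Solvent is left. What do the continuum models do?

A: Two solvents come with two models each. In the calculation, going from the gas phase to a conductor-like polarizable continuum model of acetonitrile at B3LYP-D3(BJ)/def2-SVP, in electronic energy, moves the barrier, counted from the reactant at its lowest located minimum, by 0.6 kcal/mol, which counts as about the same. Then, going from the gas phase to the SMD (solvation model based on density) continuum model of acetonitrile at B3LYP-D3(BJ)/def2-SVP, in electronic energy, lowers the barrier, counted from the reactant at its lowest located minimum, by 1.1 kcal/mol. For the second solvent, going from the gas phase to a conductor-like polarizable continuum model of toluene at B3LYP-D3(BJ)/def2-SVP, in electronic energy, moves the barrier, counted from the reactant at its lowest located minimum, by 0.2 kcal/mol, which counts as about the same, and going from the gas phase to the SMD (solvation model based on density) continuum model of toluene at B3LYP-D3(BJ)/def2-SVP, in electronic energy, moves the barrier, counted from the reactant at its lowest located minimum, by 0.7 kcal/mol, which counts as about the same.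

B: Where does the step lead?

A: The step closes with a reaction energy in electronic energy between the minima at the two ends of the path at B3LYP-D3(BJ)/def2-SVP in the gas phase that comes to -8.7 kcal/mol. The calculation adds a reaction energy in electronic energy between the minima at the two ends of the path at ωB97M-V/def2-TZVP//B3LYP-D3(BJ)/def2-SVP in the gas phase that comes to -15.4 kcal/mol.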